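I start with the ring of five reacting atoms in `[CH:7]#[N+:1][NH-:2].CCC/[CH:4]=[CH:9]\C>>CCC[C@@H:4]1[CH:7]=[N:1][NH:2][C@@H:9]1C`: C7, N1, N2, C9 and C4. Two bonds form: C7-C4 and N2-C9. C4-C9 drops to a single bond. C7-N1 is drawn triple on the left and double on the right. C4 carries the propyl chain and C9 the methyl group. The plus on N1 and the minus on N2 are gone in the drawn product.

The step drawn here, read from left to right, is a 1,3-dipolar cycloaddition of a nitrile imine to an alkene.

One saddle point joins these two sides, and I want its height. How high is it? Which kind of energy do I quote? From which zero do I count? I fix a convention now and commit to it. What follows is electronic energy at ωB97M-V/def2-TZVP on geometries from B3LYP-D3(BJ)/def2-SVP in the gas phase, with each barrier counted from the separated molecules, wherever nothing else is named. For this saddle point I take a barrier that comes to 9.5 kcal/mol in electronic energy above the separated molecules at ωB97M-V/def2-TZVP//B3LYP-D3(BJ)/def2-SVP in the gas phase as my reference.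

Now I walk through the kinds of energy, one at a time. First I write down a barrier that comes to 10.8 kcal/mol in electronic energy with zero-point energy above the separated molecules at ωB97M-V/def2-TZVP//B3LYP-D3(BJ)/def2-SVP in the gas phase. Enthalpy is the next kind. The enthalpy of activation is the heat content of the saddle point minus the heat content of the starting molecules at a given temperature and pressure. Here I note a barrier that comes to 10.2 kcal/mol in enthalpy above the separated molecules at ωB97M-V/def2-TZVP//B3LYP-D3(BJ)/def2-SVP in the gas phase.

Then comes free energy. The harmonic treatment gives a barrier that comes to 22.5 kcal/mol in free energy (harmonic, 1 atm) above the separated molecules at ωB97M-V/def2-TZVP//B3LYP-D3(BJ)/def2-SVP in the gas phase. Handling the low modes after Grimme, I get a barrier that comes to 22.6 kcal/mol in free energy (low modes after Grimme, 1 atm) above the separated molecules at ωB97M-V/def2-TZVP//B3LYP-D3(BJ)/def2-SVP in the gas phase. The standard state is the last switch. Back with the harmonic treatment, I write a barrier that comes to 20.6 kcal/mol in free energy (harmonic, 1 M) above the separated molecules at ωB97M-V/def2-TZVP//B3LYP-D3(BJ)/def2-SVP in the gas phase. With the low modes after Grimme once more, I write a barrier that comes to 20.7 kcal/mol in free energy (low modes after Grimme, 1 M) above the separated molecules at ωB97M-V/def2-TZVP//B3LYP-D3(BJ)/def2-SVP in the gas phase.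

Now the zero. Two partners can start apart, or they can start as a complex. The numbers so far count from the separated molecules. I move the zero and write down a barrier that comes to 12.2 kcal/mol in electronic energy above the complex of the two partners at ωB97M-V/def2-TZVP//B3LYP-D3(BJ)/def2-SVP in the gas phase. How far apart do the two zeros lie? Counted from the complex of the two partners the barrier in electronic energy at B3LYP-D3(BJ)/def2-SVP in the gas phase is 3.7 kcal/mol higher than counted from the separated molecules. Keep basis-set superposition in mind: with a double-zeta basis, partners that sit close use each other's basis functions, so the complex and the saddle point both come out a few kcal/mol too low relative to the separated molecules. I keep that caution in mind and stay on the complex.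

Enthalpy is my next entry from this zero. I note a barrier that comes to 11.5 kcal/mol in enthalpy above the complex of the two partners at ωB97M-V/def2-TZVP//B3LYP-D3(BJ)/def2-SVP in the gas phase. Free energy comes after it. I write a barrier that comes to 16.6 kcal/mol in free energy (harmonic, 1 atm) above the complex of the two partners at ωB97M-V/def2-TZVP//B3LYP-D3(BJ)/def2-SVP in the gas phase.

Where does the step lead? It has a reaction energy that comes to -64.4 kcal/mol in electronic energy between the minima at the two ends of the path at ωB97M-V/def2-TZVP//B3LYP-D3(BJ)/def2-SVP in the gas phase. I also note a reaction energy that comes to -57.3 kcal/mol in electronic energy between the minima at the two ends of the path at B3LYP-D3(BJ)/def2-SVP in the gas phase.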